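`COC(=O)[C:5]1=[C:10](C2CCC2)[O:1][C:2](=[O:6])[C:3]1=[O:9]`

We have two bonds to break, O1-C2 and C2-C3, and none to make, in `COC(=O)[C:5]1=[C:10](C2CCC2)[O:1][C:2](=[O:6])[C:3]1=[O:9]>>COC(=O)[C:5]([C:10](C1CCC1)=[O:1])=[C:3]=[O:9].[C-:2]#[O+:6]`. On the left we read a ring of five atoms: C5, C10, O1, C2 and C3. C10 carries the cyclobutane ring, C5 carries the ester group, and C2 and C3 each carry an oxygen outside the ring, O6 and O9. With both bonds gone, C2 leaves with O6 alone and the ring is open. In the products as drawn, O1-C10 rises to a double bond, C5-C10 drops to a single bond, C3-C5 rises to a double bond and C2-O6 rises to a triple bond. The step drawn here, read from left to right, is a loss of carbon monoxide from a furan-2,3-dione to an alpha-oxoketene.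

We work with one set of structures. The saddle point and the minima on both sides were optimised at B3LYP-D3(BJ)/def2-SVP, and every other level on our board is a single point on those geometries. How high is the barrier for this step? How far does that number differ from one level to the next? And what does each level make of the energy between the two sides? Let us fix our convention: energies are given in electronic energy at B3LYP-D3(BJ)/def2-SVP in the gas phase, unless something else is named, and a barrier is counted from the reactant at its lowest located minimum.

We begin with the shifts, and with the dispersion term. At B3LYP-D3(BJ)/def2-SVP, in electronic energy, the D3(BJ) dispersion term lowers the barrier, counted from the reactant at its lowest located minimum, by 1.1 kcal/mol. The next level keeps the dispersion term and changes the basis set. Going from B3LYP-D3(BJ)/def2-SVP to B3LYP-D3(BJ)/6-31G(d)//B3LYP-D3(BJ)/def2-SVP, in electronic energy in the gas phase, moves the barrier, counted from the reactant at its lowest located minimum, by 0.9 kcal/mol, which counts as about the same. Now we write a new name on the board and take it with two basis sets. Going from B3LYP-D3(BJ)/def2-SVP to M06-2X/6-311+G(d,p)//B3LYP-D3(BJ)/def2-SVP, in electronic energy in the gas phase, lowers the barrier, counted from the reactant at its lowest located minimum, by 1.2 kcal/mol. Going from B3LYP-D3(BJ)/def2-SVP to M06-2X/6-31G(d)//B3LYP-D3(BJ)/def2-SVP, in electronic energy in the gas phase, raises the barrier, counted from the reactant at its lowest located minimum, by 1.5 kcal/mol. One further name remains. Going from B3LYP-D3(BJ)/def2-SVP to ωB97X-D/6-311+G(d,p)//B3LYP-D3(BJ)/def2-SVP, in electronic energy in the gas phase, raises the barrier, counted from the reactant at its lowest located minimum, by 1.3 kcal/mol.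

Now for the barriers themselves, in the same order of levels. In the calculation, on the geometries optimised at B3LYP-D3(BJ)/def2-SVP, the saddle point's and those of the minima on both sides, the barrier in electronic energy above the reactant at its lowest located minimum in the gas phase comes to 28.2 kcal/mol at B3LYP-D3(BJ)/def2-SVP, 29.3 kcal/mol at B3LYP/def2-SVP, 27.3 kcal/mol at B3LYP-D3(BJ)/6-31G(d), 27.0 kcal/mol at M06-2X/6-311+G(d,p), 29.7 kcal/mol at M06-2X/6-31G(d) and 29.5 kcal/mol at ωB97X-D/6-311+G(d,p).

That leaves the far end of the path, with `COC(=O)C1=C(C2CCC2)OC(=O)C1=O` on the left and, on the right, `COC(=O)C(=C=O)C(=O)C1CCC1` beside `[C-]#[O+]`. We go through the same order of levels once more. Our list opens with a reaction energy in electronic energy between the separate, relaxed molecules of the two sides at B3LYP-D3(BJ)/def2-SVP in the gas phase that comes to 19.4 kcal/mol. Beneath it we write a reaction energy in electronic energy between the separate, relaxed molecules of the two sides at B3LYP/def2-SVP//B3LYP-D3(BJ)/def2-SVP in the gas phase that comes to 16.8 kcal/mol. The board then carries a reaction energy in electronic energy between the separate, relaxed molecules of the two sides at B3LYP-D3(BJ)/6-31G(d)//B3LYP-D3(BJ)/def2-SVP in the gas phase that comes to 19.9 kcal/mol. Next comes a reaction energy in electronic energy between the separate, relaxed molecules of the two sides at M06-2X/6-311+G(d,p)//B3LYP-D3(BJ)/def2-SVP in the gas phase that comes to 10.8 kcal/mol. The line under that one holds a reaction energy in electronic energy between the separate, relaxed molecules of the two sides at M06-2X/6-31G(d)//B3LYP-D3(BJ)/def2-SVP in the gas phase that comes to 17.5 kcal/mol. The list closes on a reaction energy in electronic energy between the separate, relaxed molecules of the two sides at ωB97X-D/6-311+G(d,p)//B3LYP-D3(BJ)/def2-SVP in the gas phase that comes to 13.6 kcal/mol.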